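In `COC(OC)[C:5](=[C:2]=[O:7])[C:3](C)=[O:9].C[CH:10]=[O:1]>>COC(OC)[C:5]1=[C:3](C)[O:9][C@H:10](C)[O:1][C:2]1=[O:7]`, the bonds that have to be made are O9-C10 and C2-O1, each joining an oxygen of one molecule to a carbon of the other. As drawn, from left to right, this step is a [4+2] cycloaddition of an alpha-oxoketene with a carbonyl compound to a 1,3-dioxin-4-one. The left side holds two molecules. The alpha-oxoketene `COC(OC)[C:5](=[C:2]=[O:7])[C:3](C)=[O:9]` has a cumulated chain running from C5 through C2 to O7, with a double bond on each side of C2. C5 bears two carbon substituents: the dimethoxymethyl group and the acetyl group, whose carbonyl joins C3 to O9. C3 carries a methyl group. The carbonyl compound `C[CH:10]=[O:1]` is acetaldehyde: its carbonyl joins C10 to O1, and C10 bears a methyl group and a hydrogen. The right side holds one molecule, `COC(OC)[C:5]1=[C:3](C)[O:9][C@H:10](C)[O:1][C:2]1=[O:7]`, with a six-membered ring made of C2, C5, C3, O9, C10 and O1. C10 now carries the two ring oxygens, O9 and O1, and is a stereocentre, drawn as one enantiomer. O9-C3 drops to a single bond, as do C10-O1 and C5-C2. C3-C5 rises to a double bond, which has the dimethoxymethyl group at C5 and the methyl group at C3. C2 and O7 now form the carbonyl of a cyclic ester whose ring oxygen is O1. A single level serves throughout, B3LYP-D3(BJ)/def2-SVP in the gas phase, for geometries and harmonic frequencies too; for both reaction energies the reactant side's energy is taken off the product side's: a difference between the separate, relaxed molecules of the two sides; in this class two molecules become one. In electronic energy the reaction energy is -35.4 kcal/mol, with zero-point energy -29.8 kcal/mol: this step's correction comes to +5.6 kcal/mol. Every vibration keeps some energy even at absolute zero, its zero-point energy; where two molecules join, part of their translation and rotation turns into new vibrations, which add to the product side's zero-point energy. Over 22,029 computed steps of every class in which two molecules become one (up to 28 non-hydrogen atoms), +4.5 kcal/mol is the median correction, and from +3.4 kcal/mol to +5.6 kcal/mol lie four in five; so a step of no known class is estimated by its electronic reaction energy plus 4.5 kcal/mol, with 1.1 kcal/mol as the margin. That margin comes from the classes counted, most of them cycloadditions, and holds less often outside them. Narrowed to this class (473 counted steps) the median correction is +5.1 kcal/mol and four in five fall between +4.4 kcal/mol and +6.4 kcal/mol; the step told here stands inside that range. The reaction energy with zero-point energy of a further step of this class is estimated by its electronic reaction energy plus 5.1 kcal/mol, the margin being 1.3 kcal/mol, as far as that range reaches from the median; it is the correction's spread that the margin measures: how accurate the reaction energy is at this level is another matter. Worked on this step, the rule by the count of molecules gives -30.9 kcal/mol; computed: -29.8 kcal/mol; 1.1 kcal/mol apart, inside the count's margin of 1.1 kcal/mol. By the class's median, -35.4 kcal/mol plus 5.1 kcal/mol, the estimate for this step is -30.3 kcal/mol: a gap of 0.5 kcal/mol to the computed -29.8 kcal/mol, inside the class's margin of 1.3 kcal/mol; on this step the class's rule is the closer of the two.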